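How high is the barrier of the step `O=C1CC[N+:9](=[CH2:6])[N-:8]1.CO[CH:2]=[CH2:7]>>CO[C@H:2]1[N:8]2C(=O)CC[N:9]2[CH2:6][CH2:7]1`, and how far have its bonds come at the transition state?

The forecaster could see the structures, the bonds that change, the level, the medium and the question; it could see no number of the calculation. As drawn, from left to right, this step is a 1,3-dipolar cycloaddition of an azomethine imine to an alkene. Partner A is `[CH2:6]=[N+:9]1CCC(=O)[N-:8]1`, which bears C6, N8 and N9, and partner B is `[CH2:7]=[CH:2]OC`, which bears C2 and C7. Read off the drawing, partner A is a five-membered ring that holds N8 and N9 side by side, with a carbonyl carbon bonded to N8. N9 carries the methylene carbon C6 through a double bond and bears a formal positive charge, and N8 bears a formal negative charge. In partner B, C2 bears the methoxy group and is joined by a double bond to the terminal carbon C7. Two bonds form, C6-C7 and N8-C2, and C6-N9 and C7-C2 each drop to a single bond. The product `CO[C@@H]1CCN2CCC(=O)N12` has two five-membered rings that share the nitrogen-nitrogen bond.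

The forecaster reasoned that the methoxy oxygen would push electron density onto C7. It expected C7 to act as the nucleophilic end and to pair with the electrophilic carbon C6. It reasoned that N8 would then join C2, which should carry a partial positive charge. The forecaster expected C6-C7 to be well formed at the transition state and N8-C2 to be still long. It thought that the methoxy group should encumber C2 and should also stabilise it as a centre of growing positive charge. It guessed a length for each of the two bonds, with N8-C2 the longer. The forecaster judged that a reactive dipole and a good alkene partner should give a barrier lower than that of a simple unactivated alkene. It pictured a charge-separated transition state. The forecaster concluded that the transition state should be early, since C6-C7 would be substantially formed and the overall reaction should be quite exothermic; the first reason is mistaken, as a substantially formed bond in itself points to a later transition state.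

Here the level is ωB97M-V/def2-TZVP//B3LYP-D3(BJ)/def2-SVP in the gas phase, energies are told in electronic energy and a barrier is measured from the separated molecules, save where something else is named. Charges are IAO charges and bond orders are Wiberg bond orders in the IAO basis, at B3LYP-D3(BJ)/def2-SVP. Along the path the bonds change in one stage.

Now the geometry. The optimised saddle point has C6-C7 at 2.14 Å at the transition state, and the forecast of 2.15 Å for C6-C7 is 0.01 Å longer than the calculated value and counts as a hit. For the bond from the anionic nitrogen, the same structure shows N8-C2 at 2.46 Å; the forecast of 2.55 Å for N8-C2 is 0.09 Å longer than the calculated value and counts as a hit. In the product these two new bonds stand at C6-C7 at 1.54 Å at the product end of the path and N8-C2 at 1.45 Å.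

Next comes the bonding at the saddle point. It carries a bond order of 0.40 for C6-C7 at the transition state and a bond order of 0.18 for N8-C2. Beside these stand a bond order of 1.38 for C6-N9 and a bond order of 1.48 for C7-C2. C6-C7 stands at 40% of its change in bond order, and N8-C2 stands at 19% of its change in bond order. C6-C7 is further along than N8-C2 at the transition state. The two forming bonds have made 29% of their change in bond order on average at the transition state. As to the place of the saddle point on the path, the blind forecast that the transition state would be early holds: the transition state is early.

Orbitals and charge come next. Across the two partners, the gap from the HOMO of partner A to the LUMO of partner B at B3LYP-D3(BJ)/def2-SVP, 6.9 eV, is larger than the gap from the HOMO of partner B to the LUMO of partner A at B3LYP-D3(BJ)/def2-SVP, 4.4 eV. Partner A has taken up 0.13 e of charge at the transition state, and partner B has given up 0.13 e of charge at the transition state.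

Reaching the saddle-point shapes costs each partner energy: the electronic distortion energy of partner B at B3LYP-D3(BJ)/def2-SVP in the gas phase, 8.6 kcal/mol, is smaller than that of partner A, 12.8 kcal/mol. Set against this is an electronic interaction energy of -20.7 kcal/mol between the two distorted partners at the transition state at B3LYP-D3(BJ)/def2-SVP in the gas phase. Between the two ends of the step the calculation places a reaction energy that comes to -46.6 kcal/mol in electronic energy between the separate, relaxed molecules of the two sides at ωB97M-V/def2-TZVP//B3LYP-D3(BJ)/def2-SVP in the gas phase.

The remaining question is the height of the climb. The barrier in electronic energy above the separated molecules in the gas phase, always with the saddle point and the minima on both sides as optimised at B3LYP-D3(BJ)/def2-SVP, comes to 5.1 kcal/mol at ωB97X-D/6-311+G(d,p), 2.9 kcal/mol at ωB97X-D/def2-SVP and 6.2 kcal/mol at ωB97M-V/def2-TZVP. The blind forecast of 12.0 kcal/mol for the barrier in electronic energy above the separated molecules at ωB97M-V/def2-TZVP//B3LYP-D3(BJ)/def2-SVP in the gas phase lies 5.8 kcal/mol over the calculated value.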